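`N#CC[C@@H:4]1[CH:7]=[CH:3][CH2:8][N:6]=[N:9]1>>N#CC/[CH:4]=[CH:7]/[CH:3]=[CH2:8].[N:6]#[N:9]`

`c1cc([C@H:4]2[CH:7]=[CH:3][CH2:8][N:6]=[N:9]2)co1>>c1cc(/[CH:4]=[CH:7]/[CH:3]=[CH2:8])co1.[N:9]#[N:6]`

One class holds both reactions shown: taken from left to right as drawn, either one is a retro-Diels-Alder loss of dinitrogen from a 3,6-dihydropyridazine to a diene.

The single change between the two structures is the group on C4: a cyanomethyl group in the cyanomethyl member, a 3-furyl group in the 3-furyl member. On the left-hand side of each reaction stands one molecule, a six-membered ring of four carbons and two nitrogens, C4, C7, C3, C8, N6 and N9, with double bonds at C7-C3 and N6-N9. On the right-hand side stand two molecules: an open-chain diene running C4, C7, C3, C8, and dinitrogen. The bond changes are the same in both reactions. C4-N9 and C8-N6 break, and the ring is gone. C4-C7 and C3-C8 each rise to a double bond, C7-C3 drops to a single bond, and N6-N9 becomes the triple bond of dinitrogen. The changed group sits directly on C4, one of the atoms whose bonds change, on both sides. On the left-hand side C4 is a ring atom bonded to N9 and C7. On the right-hand side C4 is an end carbon of the diene. In the cyanomethyl member a methylene carbon links the cyano group to C4; in the 3-furyl member a ring carbon of the furan is bonded to C4 directly.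

Which member has the lower, that is the more negative, reaction energy is said only for differences above 1.0 kcal/mol; at neither level is a structure relaxed again: reactants and products stand as optimised at B3LYP-D3(BJ)/def2-SVP; one definition serves both members: right-hand side less left-hand side, taken between the separate, relaxed molecules of the two sides; the reaction energies compared are electronic ones, for the gas phase.

The reaction energies at B3LYP-D3(BJ)/def2-SVP are -32.4 kcal/mol (the cyanomethyl member) and -39.1 kcal/mol (the 3-furyl member); the 3-furyl member's reaction energy is the lower of the two, by 6.7 kcal/mol.

The cyanomethyl member has a reaction energy of -38.4 kcal/mol at B3LYP-D3(BJ)/def2-TZVP, the 3-furyl member one of -45.3 kcal/mol; the 3-furyl member's reaction energy is the lower of the two, by 6.9 kcal/mol.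

Run the 3-furyl member's reaction forwards and the cyanomethyl member's backwards, on paper: the energy of that exchange is the 3-furyl member's reaction energy less the cyanomethyl member's.

From B3LYP-D3(BJ)/def2-SVP to B3LYP-D3(BJ)/def2-TZVP, -6.0 kcal/mol is the shift of the cyanomethyl member's reaction energy and -6.2 kcal/mol that of the 3-furyl member's: the difference goes from -6.7 kcal/mol to -6.9 kcal/mol, a change of 0.2 kcal/mol.

For this class the count runs over 315 pairs, which draw on 253 reactions: this change of level shifts a reaction energy by 6.1 kcal/mol and the difference within a pair by 0.3 kcal/mol, median sizes; in eight pairs out of ten the difference changes by at most 0.7 kcal/mol; for the 240 pairs that can be ranked at B3LYP-D3(BJ)/def2-SVP, the ranking at B3LYP-D3(BJ)/def2-TZVP is the same in 224, reversed in none and too close to call in 16; this pair is one of the pairs counted for the class.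

For one more pair from the class, the difference at B3LYP-D3(BJ)/def2-SVP is kept as the estimate at B3LYP-D3(BJ)/def2-TZVP, with 0.7 kcal/mol either way covering eight cases out of ten; of the 240 ranked pairs the ranking survives in 224; one reaction energy alone shifts by 6.1 kcal/mol in the median, at least double the 0.3 kcal/mol of a difference; the accuracy of either level is not what these counts test.

Carried over unchanged, this pair's difference would be off by 0.2 kcal/mol, within the 0.7 kcal/mol allowed; at B3LYP-D3(BJ)/def2-SVP as at B3LYP-D3(BJ)/def2-TZVP, the lower reaction energy belongs to the 3-furyl member.

How often such an estimate holds was counted on some computed cases of the class; for further cases it may hold less often.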